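Look at the substituents in `CO[C:9]1=[C:10](C)[C@@:3]2(C)[CH:2]=[CH:11][C@@H:4]1[O:1][C:8]2=O>>CO[c:9]1[cH:4][cH:11][cH:2][c:3](C)[c:10]1C.O=[C:8]=[O:1]` before anything else. C3 is a quaternary carbon: it bears a methyl group and is joined to C2, C10 and the carbonyl carbon C8. C4 bears a hydrogen and is joined to O1, C9 and C11. Next to C3 stands C10, which carries a second methyl group. Next to C4 stands C9, which carries the methoxy group. C10 and C9 share a double bond, so one side of the molecule is a tetrasubstituted alkene with its methyl group at the C3 end and its methoxy group at the C4 end. The other alkene, between C2 and C11, bears hydrogens alone. C8 carries the carbonyl oxygen and is joined to O1, which makes C8 and O1 the ester link of a lactone.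

As drawn, from left to right, this step is a retro-Diels-Alder loss of carbon dioxide from the bicyclic adduct of a 2-pyrone and an alkyne.

The reactant `CO[C:9]1=[C:10](C)[C@@:3]2(C)[CH:2]=[CH:11][C@@H:4]1[O:1][C:8]2=O` has two bridgeheads, C3 and C4, linked by three bridges of two atoms each: C10 and C9, C2 and C11, C8 and O1. Any two of these bridges make a six-membered ring with the bridgeheads. Two bonds break in this step, C3-C8 and C4-O1, and each of them joins the lactone bridge to one bridgehead. No bond between two separate atoms forms on the drawing. The freed bridge leaves as `O=[C:8]=[O:1]`, made up of C8, O1 and the carbonyl oxygen, and O1-C8 gains double-bond character. The six carbons left behind, C3, C2, C11, C4, C9 and C10, are the ring of the benzene `CO[c:9]1[cH:4][cH:11][cH:2][c:3](C)[c:10]1C`. C3-C2, C3-C10, C11-C4 and C4-C9 each gain double-bond character, and the two drawn double bonds C2-C11 and C10-C9 become ring bonds of the benzene. Every group stays where it was: the methyl groups on C3 and C10, the methoxy group on C9, and a hydrogen each on C2, C11 and C4. In the product the three substituents therefore stand on three neighbouring ring carbons, in the order C3, C10, C9. No atom in the drawing carries a formal charge, on either side of the arrow.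

How far a bond has come means the share that it has made of its change in Wiberg bond order between the path's two ends; energies are electronic, at B3LYP-D3(BJ)/def2-SVP, in the gas phase, counted from the minimum at the reactant end of the path. 14.0 kcal/mol is the barrier, -55.3 kcal/mol the reaction energy. The saddle point in numbers: C3-C8 1.74 Å (bond order 0.66) and C4-O1 1.90 Å (bond order 0.46). There the two breaking bonds have come 37% of their way on the mean; in its class, 372 steps computed alike, the median is 39% and eight of ten lie between 36% and 41%: this step lies at the lower edge of that span, within a point of its end. Of these steps the half with a reaction energy of -53.4 kcal/mol or under has its saddle points at a median of 39%, the other half at 39%: within a point of each other: in this class the two halves do not part; this step is of the more downhill half. Three classes, computed alike and ordered by their median reaction energies, each with that median and, behind it, the median of how far the bonds have come at its saddle points: this step's class, 372 steps: -53.4 kcal/mol, 39%; a 4 pi electrocyclic ring closure of a pentadienyl cation, 185 steps: -20.9 kcal/mol, 29%; a Nazarov cyclisation, 147 steps: -5.0 kcal/mol, 41%. In 0 of every 100 steps of this step's class the bond that stands in C3-C8's place is further along at the saddle point than the one in C4-O1's, in 83 the other way round; in 17 the two are level or no call can be made; in this step C4-O1 is the further along. Within 3 points of the median of this step's class: there lie eight of ten or more of its steps, and so much a next step of the class has to allow for.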